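`C/[CH:9]=[CH:1]/[CH2:8][CH2:7]/[CH:4]=[CH:5]/c1cc(F)cc(F)c1`

C9-C5 has to be made and C8-C7 has to be broken in the reaction `C/[CH:9]=[CH:1]/[CH2:8][CH2:7]/[CH:4]=[CH:5]/c1cc(F)cc(F)c1>>C[C@H:9]([CH:1]=[CH2:8])[C@H:5](c1cc(F)cc(F)c1)[CH:4]=[CH2:7]`. The chain of the reactant runs from C9, which carries the methyl group, through C1, C8, C7 and C4 to C5, which carries the difluorophenyl ring. C9 and C1 share a double bond at one end of that chain, and C4 and C5 share a double bond at the other, with C8 and C7 as the two methylene groups between them. In the drawn product, C8 and C7 are the terminal carbons of two vinyl groups, one on C9 and one on C5. C1-C8 rises to a double bond and C7-C4 rises to a double bond. C9-C1 drops to a single bond and C4-C5 drops to a single bond.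

The step drawn here, read from left to right, is a Cope rearrangement.

The six atoms C9, C1, C8, C7, C4 and C5 are the reacting atoms, and in the calculation they form a ring at the transition state, a chair.

Three matters are open: the place of the transition state on the path, the height of the climb to it, and the standing of the two ends of the path against each other. For the energies, the level is B3LYP-D3(BJ)/def2-SVP in the gas phase, the energies are given in electronic energy and a barrier is counted from the minimum at the reactant end of the path, unless something else is named. For the bonds, bond orders are Wiberg bond orders in the IAO basis. The path runs in one stage.

Where does the transition state lie? 52% of the stretch of the path in which the bonds change lies before the transition state. The atoms to look at are C9 and C5 on one side and C8 and C7 on the other: 52% into the stretch of the path in which the bonds change, the electronic energy at B3LYP-D3(BJ)/def2-SVP in the gas phase stands at 33.5 kcal/mol above the minimum at the reactant end of the path; C9-C5 is 2.17 Å long (bond order 0.42), C8-C7 is 2.26 Å long (0.34).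

How much of their change have the two bonds made at the transition state? The two forming and breaking bonds have made 55% of their change in bond order at the transition state, on average: by that measure (under 40% early, over 60% late) it is central; where it lies on the way, in per cent of the stretch, is another measure.

How high is the barrier? The calculation has a 33.5 kcal/mol barrier above the minimum at the reactant end of the path, in electronic energy at B3LYP-D3(BJ)/def2-SVP in the gas phase. Beside it stands a 39.0 kcal/mol barrier above the minimum at the reactant end of the path, in electronic energy at ωB97M-V/def2-TZVP//B3LYP-D3(BJ)/def2-SVP in the gas phase.

Where do C9, C5, C8 and C7 stand beyond the saddle point? 99% into the stretch of the path in which the bonds change, the electronic energy at B3LYP-D3(BJ)/def2-SVP in the gas phase stands at 16.6 kcal/mol above the minimum at the reactant end of the path; C9-C5 is 1.63 Å long (bond order 0.89), C8-C7 is 2.71 Å long (0.04). From the point at 99% of that stretch the energy has 8.6 kcal/mol yet to fall to the minimum at the product end of the path. The calculation gives a reaction energy of 8.0 kcal/mol between the minima at the two ends of the path, in electronic energy at B3LYP-D3(BJ)/def2-SVP in the gas phase.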